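`C[C:1](N[C:4]1([OH:3])N[C:8]1(C)C)=[O:5]`

On C8 sit two methyl groups, on C4 the hydroxyl oxygen O3 with its hydrogen H3, and on C1 a methyl group and the carbonyl oxygen O5: `C[C:1](N[C:4]1([OH:3])N[C:8]1(C)C)=[O:5]>>C[C:1]1([OH:5])N[C:4](=[O:3])N[C:8]1(C)C`.

The bonds that change in this step: a carbon-carbon bond forms, a hydrogen-oxygen bond forms, a carbon-carbon bond breaks, a hydrogen-oxygen bond breaks, a carbon-oxygen single bond becomes a double bond and a carbon-oxygen double bond becomes a single bond; the members of its class, steps that start from one molecule, drawn from two public data sets and recomputed here, share this pattern. The class takes in which changing bonds share an atom and leaves out all else in a structure; in size the members go up to 10 non-hydrogen atoms.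

What is the reactant? It is a single molecule built on a ring of three atoms: C4, C8 and a nitrogen bearing one hydrogen. C4 has four neighbours: the ring nitrogen, C8, O3 and a second nitrogen outside the ring. That outer nitrogen bears one hydrogen and links C4 to C1, the carbon of an acetyl group. C8 carries its two methyl groups beside C4 and the ring nitrogen, and it bears no hydrogen.

Which bonds are lost? C8-C4 breaks, and this opens the ring of three atoms. O3-H3 breaks at the hydroxyl group on C4, and C4-O3 rises to a double bond.

Which bonds are new? C1-C8 forms, joining the acetyl carbon to the carbon with the two methyl groups. O5-H3 forms, with the former H3 now on O5, and C1-O5 drops to a single bond.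

What do the reacting atoms make at the saddle point? There C1, C8, C4, O3, H3 and O5 form a ring of six atoms.

What does the product hold that is new? It has a ring of five atoms: C1, C8, the nitrogen on C8, C4 and the nitrogen on C1. C4 now bears a carbonyl oxygen between the two nitrogens, and C1 bears a hydroxyl group beside its methyl group.

One level throughout, B3LYP-D3(BJ)/def2-SVP, geometries and harmonic frequencies included; 298.15 K, an ideal gas at 1 atm; in this class one molecule passes through the saddle point; each barrier is taken from the minimum at the reactant end of the path. From electronic to Gibbs free energy a barrier adds three changes: zero-point energy, thermal enthalpy, and entropy times minus the temperature. For this step the calculation gives 55.4 kcal/mol in electronic energy and 54.6 kcal/mol in free energy: its correction is -0.8 kcal/mol. Among 162 steps of this class the correction runs from -4.0 kcal/mol to -1.5 kcal/mol in four cases of five, with -2.6 kcal/mol as its median; the step told here lies over that range. To estimate a further step of this class, take 2.6 kcal/mol off its electronic barrier and expect to be within 1.4 kcal/mol, as for at least four in five counted steps. Checked on this step itself: 52.8 kcal/mol from the rule, 54.6 kcal/mol from the calculation, a distance of 1.8 kcal/mol, outside the margin.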